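`C=[C:5](C)[CH2:4][C:7](N)=[O:6]`

Four atoms, C4, C5, O6 and C7, form the ring of reacting atoms at the saddle point of this step, `C=[C:5](C)[CH2:4][C:7](N)=[O:6]>>C=[C:5](C)[O:6][C:7](N)=[CH2:4]`.

Take the reactant, `C=[C:5](C)[CH2:4][C:7](N)=[O:6]`, as anyone who makes molecules reads it. C5 bears a terminal methylene and a methyl group, and C4 is the methylene that links C5 to C7. C7 carries the nitrogen and the doubly bonded O6. In the product, `C=[C:5](C)[O:6][C:7](=[CH2:4])N`, C5 still has its methylene and its methyl group, but it is now bonded to O6. C4 has become a terminal methylene on C7, and the nitrogen stays on C7. The drawings tell us what has to change. The C5-O6 bond forms and C4-C5 breaks. C4-C7 rises to a double bond and C7-O6 drops to a single bond. No hydrogen changes place.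

The calculation located the saddle point and the minima on both sides at B3LYP-D3(BJ)/def2-SVP. Every other level here is a single point on those geometries: B3LYP/def2-SVP, M06-2X/def2-TZVP and ωB97M-V/def2-TZVP. How far does the barrier differ from one level to the next, for this one saddle point? How high is it at each of them? And what separates the two ends of the path?

Barriers are counted from the minimum at the reactant end of the path; unless something else is named they are given in electronic energy, in the gas phase, at B3LYP-D3(BJ)/def2-SVP.

Start with the differences, and with the dispersion term. At B3LYP-D3(BJ)/def2-SVP, in electronic energy, the D3(BJ) dispersion term moves the barrier, counted from the minimum at the reactant end of the path, by 0.4 kcal/mol, which counts as about the same. Now the other two levels, taken one functional after another. In electronic energy in the gas phase, the change from B3LYP-D3(BJ)/def2-SVP to M06-2X/def2-TZVP//B3LYP-D3(BJ)/def2-SVP raises the barrier, counted from the minimum at the reactant end of the path, by 2.0 kcal/mol. One shift remains. In electronic energy in the gas phase, the change from B3LYP-D3(BJ)/def2-SVP to ωB97M-V/def2-TZVP//B3LYP-D3(BJ)/def2-SVP moves the barrier, counted from the minimum at the reactant end of the path, by 0.6 kcal/mol, which counts as about the same.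

With the differences in hand, we can turn to the barriers themselves, in the same order. The saddle point of this step lies at an 85.5 kcal/mol barrier in electronic energy above the minimum at the reactant end of the path at B3LYP-D3(BJ)/def2-SVP in the gas phase. The next calculation yields an 85.1 kcal/mol barrier in electronic energy above the minimum at the reactant end of the path at B3LYP/def2-SVP//B3LYP-D3(BJ)/def2-SVP in the gas phase. The third number is an 87.5 kcal/mol barrier in electronic energy above the minimum at the reactant end of the path at M06-2X/def2-TZVP//B3LYP-D3(BJ)/def2-SVP in the gas phase. The fourth is an 86.2 kcal/mol barrier in electronic energy above the minimum at the reactant end of the path at ωB97M-V/def2-TZVP//B3LYP-D3(BJ)/def2-SVP in the gas phase.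

Now the two ends of the path, level by level. The step comes with a reaction energy of 32.0 kcal/mol in electronic energy between the minima at the two ends of the path at B3LYP-D3(BJ)/def2-SVP in the gas phase. Beside it stands a reaction energy of 31.3 kcal/mol in electronic energy between the minima at the two ends of the path at B3LYP/def2-SVP//B3LYP-D3(BJ)/def2-SVP in the gas phase. The third entry is a reaction energy of 30.0 kcal/mol in electronic energy between the minima at the two ends of the path at M06-2X/def2-TZVP//B3LYP-D3(BJ)/def2-SVP in the gas phase. The fourth is a reaction energy of 32.1 kcal/mol in electronic energy between the minima at the two ends of the path at ωB97M-V/def2-TZVP//B3LYP-D3(BJ)/def2-SVP in the gas phase.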